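`N#Cc1ccc[c:6]([C:2](=O)[N:4]=[N+:7]=[N-:8])c1>>N#Cc1ccc[c:6]([N:4]=[C:2]=O)c1.[N:7]#[N:8]`

`N#Cc1cc[c:6]([C:2](=O)[N:4]=[N+:7]=[N-:8])cc1>>N#Cc1cc[c:6]([N:4]=[C:2]=O)cc1.[N:7]#[N:8]`

One class holds both reactions shown: taken from left to right as drawn, either one is a Curtius rearrangement.

Single change between the two structures: the cyano group stands on a different ring carbon. In the 3-cyanophenyl member one ring carbon separates C6 from the carbon carrying the cyano group; in the 4-cyanophenyl member two ring carbons separate them, whichever way round the ring you count. Left-hand side of each reaction: one molecule, an acyl azide, with its carbonyl carbon C2 on ring carbon C6 and the chain N4, N7, N8 on C2. Right-hand side of each: two molecules, an aryl isocyanate and dinitrogen, the dinitrogen made up of N7 and N8. Bonds, the same for both members: C6-N4 is new, while C6-C2 and N4-N7 are lost. C2-N4 rises to a double bond, and N7-N8 rises to a triple bond. Where the varied group sits: on each side of each reaction the cyano group is further off, in both members. It stands on none of C2, C6, N4, N7 and N8, and the ring carbon carrying it is next to none of them.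

For both members the reaction energy is taken between the separate, relaxed molecules of the two sides, right-hand side less left-hand side; the reaction energies compared are electronic ones, from the single level B3LYP-D3(BJ)/def2-SVP; the same structures, those optimised in the gas phase, are used in both media; reaction energies are ranked with their signs, the more negative being the lower, and not ranked at 1.0 kcal/mol or less apart.

The 3-cyanophenyl member's reaction energy in the gas phase amounts to -44.2 kcal/mol, the 4-cyanophenyl member's to -45.1 kcal/mol, 0.9 kcal/mol from each other: no lower member is named.

The 3-cyanophenyl member has a reaction energy of -43.8 kcal/mol in a conductor-like polarizable continuum model of acetonitrile, the 4-cyanophenyl member one of -45.0 kcal/mol: the 4-cyanophenyl member is lower in reaction energy by 1.2 kcal/mol.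

Run the 4-cyanophenyl member's reaction forwards and the 3-cyanophenyl member's backwards, on paper: the energy of that exchange is the 4-cyanophenyl member's reaction energy less the 3-cyanophenyl member's.

Putting the conductor-like model of acetonitrile in place of the gas phase shifts the 3-cyanophenyl member's reaction energy by +0.4 kcal/mol and the 4-cyanophenyl member's by +0.1 kcal/mol: the difference goes from -0.9 kcal/mol to -1.2 kcal/mol, a change of 0.3 kcal/mol.

From 203 reactions of this class 297 pairs were formed and counted: a pair's difference changes by a median of 0.4 kcal/mol, against 0.6 kcal/mol for a reaction energy alone, both as sizes; in eight pairs out of ten the change is 0.9 kcal/mol or less; 148 pairs can be ranked in the gas phase, and in the conductor-like model of acetonitrile the ranking is unchanged in 124, reversed in none and lost, as too close, in 24; the pairs counted for the class include this pair.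

If a pair is a new one of this class, take the difference in the conductor-like model of acetonitrile to be its value in the gas phase: within 0.9 kcal/mol of that value eight times out of ten; the ranking is kept in 124 of 148 ranked pairs; one reaction energy alone shifts by 0.6 kcal/mol in the median, more than the 0.4 kcal/mol of a difference but short of double; whether the continuum model is right in itself, these counts do not say.

This pair's own difference changes by 0.3 kcal/mol between the two settings, within the rule's 0.9 kcal/mol; the call is too close in the gas phase; in the conductor-like model of acetonitrile the lower reaction energy belongs to the 4-cyanophenyl member.

How often such an estimate holds was counted on some computed cases of the class; for further cases it may hold less often.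

The gas-phase reaction energies are better taken from ωB97M-V/def2-TZVP, which on the same geometries gives -53.0 kcal/mol for the 3-cyanophenyl member and -54.0 kcal/mol for the 4-cyanophenyl member.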